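`CS[C:1](=[S:4])[O:8][c:5]1cccc(-c2ccccc2)c1`

Take nothing on trust but the drawing. C1 has S4 on a double bond, a methylthio group, and O8. O8 in turn holds a ring carbon, C5, and that six-membered ring bears a phenyl group meta to C5. S4 and C5 have two atoms between them, C1 and O8. The whole step is drawn as `CS[C:1](=[S:4])[O:8][c:5]1cccc(-c2ccccc2)c1>>CS[C:1]([S:4][c:5]1cccc(-c2ccccc2)c1)=[O:8]`. As drawn, from left to right, this step is a 1,3 shift of an aryl group from oxygen to sulfur in O-aryl thiono compounds.

Compare the two sides atom by atom, and trust only what is there. C5-S4 forms. C5-O8 breaks. O8-C1 rises to a double bond, and C1-S4 drops to a single bond. C5 trades O8 on the left for S4 on the right. O8 ends as the doubly bound atom on C1, and S4 as the link between C1 and the ring. The methylthio group stays on C1 on both sides, and the phenyl group stays where it was on the ring. The drawing leaves three matters open: where the transition state lies, how high it stands, and how the two ends of the path compare in energy.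

A sceptic asks for the terms of every number ahead of the number itself. Unless the sentence names something else, read every energy as electronic energy at B3LYP-D3(BJ)/def2-SVP in the gas phase and every barrier as measured from the minimum at the reactant end of the path. Charges are IAO charges and bond orders are Wiberg bond orders in the IAO basis.

What distances does C5 keep from S4 and from O8 at a point on the climb? 27% of the way along the stretch of the path in which the bonds change, the electronic energy at B3LYP-D3(BJ)/def2-SVP in the gas phase lies 33.2 kcal/mol above the minimum at the reactant end of the path; C5-S4 measures 2.44 Å (bond order 0.23), C5-O8 measures 1.67 Å (0.70).

Where, then, does the transition state lie? The transition state comes at 47% of the stretch of the path in which the bonds change. Does that place make it early or late? At the transition state the two forming and breaking bonds stand, on average, at 53% of their change in bond order; under 40% counts as early and over 60% as late, so it is central; the per cent of the stretch measures something else, the place on the way. How high does it stand? The calculation gives a barrier of 40.3 kcal/mol at B3LYP-D3(BJ)/def2-SVP in the gas phase, in electronic energy, above the minimum at the reactant end of the path. Beside it stands a barrier of 41.8 kcal/mol at ωB97M-V/def2-TZVP//B3LYP-D3(BJ)/def2-SVP in the gas phase, in electronic energy, above the minimum at the reactant end of the path.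

Now hold S4 and O8 to account at C5 once more: has O8 really gone, and has S4 really arrived? 77% of the way along the stretch of the path in which the bonds change, the electronic energy at B3LYP-D3(BJ)/def2-SVP in the gas phase lies 27.0 kcal/mol above the minimum at the reactant end of the path; C5-S4 measures 2.13 Å (bond order 0.85), C5-O8 measures 2.14 Å (0.09). The point at 77% of that stretch is not the path's end: its energy stands 40.8 kcal/mol above the minimum at the product end of the path. In the calculation the step has a reaction energy of -13.8 kcal/mol at B3LYP-D3(BJ)/def2-SVP in the gas phase, in electronic energy, between the minima at the two ends of the path.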